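`FC(F)(F)O[C:4](/[CH:9]=[CH:2]/CCC[CH:6]=[CH2:1])=[CH2:7]`

The trifluoromethoxy group on C4 is what stands out in `FC(F)(F)O[C:4](/[CH:9]=[CH:2]/CCC[CH:6]=[CH2:1])=[CH2:7]>>FC(F)(F)O[C:4]1=[CH:9][C@@H:2]2CCC[C@@H:6]2[CH2:1][CH2:7]1`. Its oxygen is bonded directly to C4, an inner carbon of the diene. That diene runs from the methylene end C7, double-bonded to C4, through a single bond to C9, and on to C2 by a second double bond. C9 carries one hydrogen. C2 carries one hydrogen and a tether of three methylene groups, which leads to C6. C6 has one hydrogen and is double-bonded to C1, a bare methylene end. The starting triene is an open chain with no ring in it.

In the one step drawn, C2-C6 forms and C7-C1 forms. C4-C7, C2-C9 and C6-C1 each drop to a single bond, and C9-C4 rises to a double bond. The product has two new rings. One has six atoms, C4, C9, C2, C6, C1 and C7; the other has five, C2, C6 and the three tether carbons. C2 and C6 are the atoms the rings share, each now bearing one hydrogen, and C1 and C7 are now ring methylene groups.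

This reaction's class has a card (the numbers of one class's reactions, counted together), which rests on 30 reactions of our own computing; each is, as drawn, an intramolecular Diels-Alder reaction; without exception they start from a triene whose diene and alkene are joined by a three-carbon tether; the card takes, of each reaction, the path that gives a cis ring fusion. Measured from the minimum at the reactant end of the path, every barrier here is an electronic energy at ωB97M-V/def2-TZVP//B3LYP-D3(BJ)/def2-SVP in the gas phase. Eight of ten barriers of the card lie between 22.5 kcal/mol and 26.8 kcal/mol; the median is 24.3 kcal/mol. With each member left out in turn, the median of the others misses its barrier by 1.3 kcal/mol on the mean and comes within two kcal/mol for 73% of them. Made without this reaction, the estimate is 24.3 kcal/mol. The barrier that the calculation finds for this reaction is 24.5 kcal/mol. Of the card's barriers eight in ten fill a range, and this one lies inside it. The estimate came out 0.2 kcal/mol too low, a miss smaller than the card's mean error of 1.3 kcal/mol. The two forming bonds go by length on the card: the shorter of each reaction with the shorter ones, the longer with the longer; at the saddle point, for the shorter forming bond (C7-C1 here) eight of ten of the card's reactions have 2.11 Å to 2.24 Å, the card estimates 2.17 Å, and the calculation gives 2.18 Å; for the longer forming bond (C2-C6 here) eight of ten of the card's reactions have 2.26 Å to 2.47 Å, the card estimates 2.32 Å, and the calculation gives 2.33 Å.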